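`C[N:1]1[C:3](=[O:7])[C:2](=O)[C:9](Cl)=[C:4]1c1c(F)c(F)c(F)c(F)c1F>>C/[N:1]=[C:4](\c1c(F)c(F)c(F)c(F)c1F)[C:9](Cl)=[C:2]=O.[C-:3]#[O+:7]`

`C[N:1]1[C:3](=[O:7])[C:2](=O)[C:9](Cl)=[C:4]1C1CCC1>>C/[N:1]=[C:4](\C1CCC1)[C:9](Cl)=[C:2]=O.[C-:3]#[O+:7]`

The two reactions shown share their class: either one, taken from left to right as drawn, is a loss of carbon monoxide from a pyrrole-2,3-dione to an imidoylketene.

The single change between the two structures is the group on C4: a pentafluorophenyl ring in the pentafluorophenyl member and a cyclobutyl ring in the cyclobutyl member, each bonded to C4 through one of its ring carbons. The left-hand side of each reaction holds one molecule, built on a five-membered ring of one nitrogen and four carbons. Around that ring the atoms run N1, C3, C2, C9, C4 and back to N1, with O7 on C3 and a double bond between C9 and C4. The right-hand side holds two molecules: an open-chain imidoylketene, and carbon monoxide, made up of C3 and O7.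

In both members, N1-C3 and C3-C2 break, and the five-membered ring is gone. N1-C4 rises to a double bond, which makes C4 an imine carbon. C2-C9 rises to a double bond, which gives the ketene unit. C9-C4 drops to a single bond. C3-O7 is drawn double on the left-hand side and triple on the right-hand side.

On both sides of both reactions the changed group stands on C4, an atom whose bonds change through N1-C4 and C9-C4. C4 carries neither broken bond; its neighbour N1 is one end of N1-C3.

What is compared throughout is the reaction energy at B3LYP-D3(BJ)/def2-SVP in the gas phase; lower means more negative or less positive, and a lower member is named only where the two differ by more than 1.0 kcal/mol; either member's reaction energy is a difference between the separate, relaxed molecules of the two sides: right-hand side less left-hand side; reactants and products keep the structures optimised at B3LYP-D3(BJ)/def2-SVP, where their harmonic frequencies are computed as well; each free energy is that of ideal gases at 1 atm and 298.15 K; one molecule ends as two in both reactions: translation and rotation are gained at the cost of vibration, a gain of entropy that the free energy counts and the electronic energy does not.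

Taken in electronic energy, the reaction energy is 43.8 kcal/mol in the pentafluorophenyl member's case and 48.6 kcal/mol in the cyclobutyl member's: the pentafluorophenyl member is lower in reaction energy by 4.8 kcal/mol.

The reaction energies in free energy are 27.1 kcal/mol (the pentafluorophenyl member) and 31.6 kcal/mol (the cyclobutyl member): a difference of 4.5 kcal/mol, and the pentafluorophenyl member lies lower.

The cyclobutyl member's reaction energy less the pentafluorophenyl member's equals the energy of an exchange on paper, in which the cyclobutyl member's reaction runs forwards and the pentafluorophenyl member's backwards.

Between electronic energy and free energy the shifts in reaction energy are -16.7 kcal/mol for the pentafluorophenyl member, -17.0 kcal/mol for the cyclobutyl member; the difference was +4.8 kcal/mol and becomes +4.5 kcal/mol: a change of 0.3 kcal/mol.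

For 202 pairs from 139 reactions of the class, 0.4 kcal/mol is the median size of a difference's change, 16.5 kcal/mol that of a reaction energy's shift; in eight pairs out of ten the change is 0.8 kcal/mol or less; of 150 pairs with a lower member in electronic energy, that member is still the lower in free energy in 144, the other one in none, and the call is too close in 6; this pair is part of that count.

On a further pair from this class, carry the difference in electronic energy over unchanged; eight times out of ten the difference in free energy lies within 0.8 kcal/mol of that; in 144 of the 150 ranked pairs the lower member stays the same; single reaction energies are shifted at least twice as much, 16.5 kcal/mol against 0.4 kcal/mol in the median; agreement between the two settings is counted; the accuracy of the harmonic treatment is a separate matter.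

Held against that rule, this pair's difference changes by 0.3 kcal/mol, within the rule's 0.8 kcal/mol; the pentafluorophenyl member stays the lower member, in electronic energy and in free energy.

How often such an estimate holds was counted on some computed cases of the class; for further cases it may hold less often.

On the same geometries the more reliable ωB97M-V/def2-TZVP gives electronic reaction energies of +33.5 kcal/mol for the pentafluorophenyl member and +39.5 kcal/mol for the cyclobutyl member.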